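Which bonds are made and broken in the step `COC[C:2](=[O:3])[C@H:8](C)[Si:5](C)(C)C>>COC/[C:2]([O:3][Si:5](C)(C)C)=[CH:8]\C`, what stands at each reacting atom, and how high is the barrier of this step?

Si5-O3 has to be made and Si5-C8 has to be broken. As drawn, from left to right, this step is a 1,3-shift of a silyl group from carbon to oxygen.

The reactant is an open-chain, uncharged ketone, with its carbonyl carbon C2 double-bonded to O3. C2 has two carbon neighbours. One is the methylene carbon of a methoxymethyl group, and that group has no bond on the list of changes. The other is C8, a stereocentre as drawn, which bears one hydrogen, one methyl group and the silicon atom Si5. Si5 carries three methyl groups, and all three stay on it in the product. In the reactant O3 has C2 as its single neighbour, and Si5 has no bond to oxygen. The four reacting atoms are linked as an open chain, O3 to C2 to C8 to Si5.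

In the product Si5-O3 is the new bond and Si5-C8 is lost. C8-C2 rises to a double bond and C2-O3 drops to a single bond. The product is a silyl enol ether and an isomer of the reactant. O3 now links C2 to Si5, and C8 bears its hydrogen and its methyl group and is no longer a stereocentre. As drawn, the methyl group on C8 and the methoxymethyl group on C2 stand on the same side of the new double bond.

Geometries from B3LYP-D3(BJ)/def2-SVP; on them electronic energies in the gas phase, barriers from the reactant at its lowest located minimum. From M06-2X/def2-TZVP to ωB97M-V/def2-TZVP this step's barrier goes from 30.7 kcal/mol to 30.1 kcal/mol: by -0.6 kcal/mol. In its class, 83 steps computed alike, the same change comes to -0.6 kcal/mol in the median and to between -0.9 kcal/mol and -0.4 kcal/mol in eight of ten: this step lies inside that span. In eight of ten or more of these steps the class's median, added to the barrier at M06-2X/def2-TZVP, gave the barrier at ωB97M-V/def2-TZVP to within 0.3 kcal/mol: on a next step of the class computed alike allow for that much. For this step too the sum came within the allowance: 30.1 kcal/mol, 0.0 kcal/mol from its barrier at ωB97M-V/def2-TZVP; without the median added the miss is 0.6 kcal/mol; this step is itself among the 83 steps counted.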